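In `CCC[C:8]1=[CH:7][C@H:1]([B:2]2OCCO2)[CH:5]=[CH:4]1` the boron atom B2 sits on C1, the one saturated carbon of the five-membered carbon ring. B2 also belongs to a second five-membered ring, closed by two oxygen atoms and two methylene carbons. C1 has two ring neighbours, C5 and C7, and each carries a drawn double bond: C5 to C4 and C7 to C8. The propyl group sits on C8, which is joined to both C7 and C4.

The step as drawn is `CCC[C:8]1=[CH:7][C@H:1]([B:2]2OCCO2)[CH:5]=[CH:4]1>>CCC[C:8]1=[CH:4][C@@H:5]([B:2]2OCCO2)[CH:1]=[CH:7]1`. B2-C5 forms and B2-C1 breaks in the same step. C1-C7 and C4-C8 rise to double bonds, while C5-C4 and C8-C7 drop to single bonds. As drawn, from left to right, this step is a [1,5]-sigmatropic shift of a boryl group around a cyclopentadiene ring. The two sides of this step are mirror images of one molecule, which a drawing without stereo marks does not show: the step is degenerate.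

The forecaster pictured the empty p orbital on boron bridging C1 and C5 at the saddle point. The forecaster reasoned that the oxygen lone pairs would weaken that orbital as an acceptor of electron density from the ring. It concluded that the barrier should stand above that of a dialkyl boron group. It expected the low-lying boron orbital to keep the shift easier than the same shift of a carbon group. The forecaster judged the propyl group on C8 too remote to block the shift or to change it much. The forecaster thought the connectivity of the two ends identical. The forecaster reasoned that the two ends were mirror images, and it concluded that they should have the same electronic energy. It expected only trivial differences from how the propyl chain and the boron ring were oriented.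

The height of the saddle point comes next. Energies are given in electronic energy at ωB97M-V/def2-TZVP//B3LYP-D3(BJ)/def2-SVP in the gas phase and a barrier is counted from the reactant at its lowest located minimum, unless something else is named. The calculation gives a barrier of 13.7 kcal/mol above the reactant at its lowest located minimum, in electronic energy at ωB97M-V/def2-TZVP//B3LYP-D3(BJ)/def2-SVP in the gas phase. The blind forecast of 22.0 kcal/mol for the barrier in electronic energy above the reactant at its lowest located minimum at ωB97M-V/def2-TZVP//B3LYP-D3(BJ)/def2-SVP in the gas phase was 8.3 kcal/mol too high.

The same geometries can also be taken to other levels of theory. Side by side, the barrier in electronic energy above the reactant at its lowest located minimum in the gas phase, always with the saddle point and the minima on both sides as optimised at B3LYP-D3(BJ)/def2-SVP, comes to 13.2 kcal/mol at B3LYP-D3(BJ)/def2-SVP, 14.8 kcal/mol at B3LYP-D3(BJ)/def2-TZVP, 14.3 kcal/mol at ωB97X-D/6-311+G(d,p) and 13.7 kcal/mol at ωB97M-V/def2-TZVP. Taken singly, going from B3LYP-D3(BJ)/def2-SVP to B3LYP-D3(BJ)/def2-TZVP//B3LYP-D3(BJ)/def2-SVP, in electronic energy in the gas phase, raises the barrier, counted from the reactant at its lowest located minimum, by 1.6 kcal/mol. Likewise, going from B3LYP-D3(BJ)/def2-SVP to ωB97X-D/6-311+G(d,p)//B3LYP-D3(BJ)/def2-SVP, in electronic energy in the gas phase, raises the barrier, counted from the reactant at its lowest located minimum, by 1.1 kcal/mol.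

The medium is the last thing varied. For the polar continuum, the barrier, counted from the reactant at its lowest located minimum, moves by 0.5 kcal/mol on the way from the gas phase into a conductor-like polarizable continuum model of acetonitrile, at B3LYP-D3(BJ)/def2-SVP, in electronic energy: the two values count as about the same; alongside it, the barrier, counted from the reactant at its lowest located minimum, moves by 0.6 kcal/mol on the way from the gas phase into the SMD (solvation model based on density) continuum model of acetonitrile, at B3LYP-D3(BJ)/def2-SVP, in electronic energy: the two values count as about the same. For the other solvent, the barrier, counted from the reactant at its lowest located minimum, moves by 0.3 kcal/mol on the way from the gas phase into a conductor-like polarizable continuum model of toluene, at B3LYP-D3(BJ)/def2-SVP, in electronic energy: the two values count as about the same; alongside it, the barrier, counted from the reactant at its lowest located minimum, moves by 0.2 kcal/mol on the way from the gas phase into the SMD (solvation model based on density) continuum model of toluene, at B3LYP-D3(BJ)/def2-SVP, in electronic energy: the two values count as about the same.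

There remains the place where the step leads. The path ends with a reaction energy of 1.1 kcal/mol between the minima at the two ends of the path, in electronic energy at ωB97M-V/def2-TZVP//B3LYP-D3(BJ)/def2-SVP in the gas phase. It also carries a reaction energy of 1.1 kcal/mol between the minima at the two ends of the path, in electronic energy at B3LYP-D3(BJ)/def2-SVP in the gas phase. The two species show a reaction energy of 1.1 kcal/mol between the reactant and the product, each at its lowest located minimum, in electronic energy at ωB97M-V/def2-TZVP//B3LYP-D3(BJ)/def2-SVP in the gas phase. The blind forecast of 0.0 kcal/mol for the reaction energy in electronic energy between the reactant and the product, each at its lowest located minimum at ωB97M-V/def2-TZVP//B3LYP-D3(BJ)/def2-SVP in the gas phase was 1.1 kcal/mol too low, which counts as a hit.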